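Notes to self on the oxygen swap in `CO[C@H](O)CON`, forecast set against calculation.

What the forecaster could see: the two drawn structures, reactant `C[O:4][C@H:3](O)[CH2:6][O:5]N` and product `C[O:4][CH2:6][C@H:3](O)[O:5]N`, the list of bonds that change, and the kind of calculation that was asked for. What stayed hidden from it: every energy, every length, every bond order.

Reading the drawing myself. C3 carries the hydroxyl group and the methoxy oxygen O4. Its neighbour C6 is a methylene carbon and carries O5, the oxygen that bears the amino group. In the product the two oxygens have traded carbons. C3-O4 breaks and C6-O5 breaks. C6-O4 forms and C3-O5 forms. The reacting atoms C3, C6, O4 and O5 make a ring of four atoms at the transition state.

Now the forecast, retold briefly. The forecaster pictured a double shift of two oxygen groups across a saturated carbon-carbon bond, with both oxygens bridging in a tight ring. It reasoned that two carbon-oxygen bonds would have to be given up before the new ones pay anything back, and that orbital overlap in such a ring should be poor. The forecaster thought the substituents would help somewhat. In the forecaster's view the hydroxyl group on C3 could support some positive character as O4 leaves, and the amino group should make O5 a better leaving group from C6. The forecaster judged the methoxy oxygen a poor leaving group and a mediocre nucleophile. From this it expected a high cost for the shift, and it guessed its barrier on those grounds. For the geometry, both distances to the migrating O4 were expected to be long. The forecaster reasoned that the methoxy group would still be tied to the carbon that bears the hydroxyl group, so the breaking C3-O4 should be a little shorter than the forming C6-O4. The forecaster argued that bonds break and form in one event and that reactant and product should lie close in energy, so the transition state should sit centrally on the path.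

On to the calculation, geometry to begin with. The methoxy oxygen starts from a C3-O4 distance of 1.40 Å at the reactant end of the path. The optimised saddle point has a C3-O4 distance of 2.08 Å at the transition state. The forecast of 1.95 Å for C3-O4 is 0.13 Å shorter than the calculated value and counts as a hit. The other contact of O4 is the one to the methylene carbon, and there the structure shows a C6-O4 distance of 1.89 Å. On that length: the forecast of 2.05 Å for C6-O4 is 0.16 Å longer than the calculated value. Side by side, C6-O4 at the transition state, 1.89 Å, is shorter than C3-O4, 2.08 Å. The forecast that the breaking C3-O4 would be the shorter of the two does not hold. For O5 the saddle point has a C3-O5 distance of 2.10 Å at the transition state and a C6-O5 distance of 1.90 Å. The mode that carries the system over the top has a single imaginary frequency of 780i cm-1.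

How far has each bond come? A definition is needed here: by bond order is meant the Wiberg bond order in the IAO basis, by charge the IAO charge, at B3LYP-D3(BJ)/def2-SVP. For the two breaking bonds, C3-O4 has made 75% of its change in bond order at the transition state, and C6-O5 has made 59% of its change in bond order. For the two forming bonds, C6-O4 has made 40% of its change in bond order, and C3-O5 has made 24% of its change in bond order. At C3 itself, at the transition state, C3-O4 is further along than C3-O5. Over the whole ring, the four forming and breaking bonds have made 50% of their change in bond order on average at the transition state. As for where the saddle point lies on the path, the blind forecast that the transition state would be central holds: the transition state is central.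

The charges on the two oxygens are worth keeping. O4 goes from -0.39 e on O4 at the reactant end of the path to -0.52 e on O4 at the transition state. O5 goes from -0.33 e on O5 at the reactant end of the path to -0.47 e on O5 at the transition state.

Last question: how high is the top? Convention for the energies: what follows is electronic energy at ωB97M-V/def2-TZVP on geometries from B3LYP-D3(BJ)/def2-SVP in the gas phase wherever nothing else is named, with each barrier counted from the minimum at the reactant end of the path. The two ends of the path are separated by a 0.8 kcal/mol reaction energy in electronic energy between the minima at the two ends of the path at ωB97M-V/def2-TZVP//B3LYP-D3(BJ)/def2-SVP in the gas phase. Two other functionals as a cross-check. One gives a barrier in electronic energy above the minimum at the reactant end of the path at B3LYP-D3(BJ)/def2-SVP in the gas phase that comes to 77.9 kcal/mol. The other gives a barrier in electronic energy above the minimum at the reactant end of the path at M06-2X/def2-TZVP//B3LYP-D3(BJ)/def2-SVP in the gas phase that comes to 88.2 kcal/mol. The reference value is a barrier in electronic energy above the minimum at the reactant end of the path at ωB97M-V/def2-TZVP//B3LYP-D3(BJ)/def2-SVP in the gas phase that comes to 82.9 kcal/mol. The blind forecast of 52.0 kcal/mol for the barrier in electronic energy above the minimum at the reactant end of the path at ωB97M-V/def2-TZVP//B3LYP-D3(BJ)/def2-SVP in the gas phase lies 30.9 kcal/mol under the calculated value.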